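The bonds that have to change carry their labels in `C[C:3]1(NN)[O:4][CH2:9][CH:2]1N>>[O:4]=[CH2:9].C/[C:3](NN)=[CH:2]\N`: C9-C2 breaks, C3-O4 breaks, C3-C2 rises to a double bond and C9-O4 rises to a double bond. The bonds that change in this step: a carbon-carbon bond breaks, a carbon-oxygen bond breaks, a carbon-carbon single bond becomes a double bond and a carbon-oxygen single bond becomes a double bond; the members of its class, steps that start from one molecule, drawn from two public data sets and recomputed here, share this pattern. Of a structure only the changing bonds, and which of them have an atom in common, decide on membership; 9 non-hydrogen atoms is the largest member's size. The reactant `C[C:3]1(NN)[O:4][CH2:9][CH:2]1N` is an oxetane, a saturated four-membered ring made up of C3, O4, C9 and C2. C3 carries no hydrogen: it bears a methyl group and a hydrazinyl group, and it is bonded to O4 and C2 in the ring. C2 bears an amino group and one hydrogen atom. C9 is a methylene carbon, bonded to C2 and to O4. The two bonds that break share no atom and stand opposite each other in the ring, and one molecule gives two. New in the products are two double bonds: `[CH2:9]=[O:4]`, formaldehyde, holds O4 and C9 as its carbonyl group, and `C/[C:3](=[CH:2]\N)NN` is an alkene in which C3 bears the methyl and hydrazinyl groups and C2 the amino group and its hydrogen, with the methyl and amino groups drawn cis across the double bond. Barriers from the minimum at the reactant end of the path, in electronic energy, in the gas phase, on geometries optimised at B3LYP-D3(BJ)/def2-SVP. This step's barrier is 34.2 kcal/mol at B3LYP-D3(BJ)/def2-SVP and 36.4 kcal/mol at ωB97M-V/def2-TZVP: it moves by +2.2 kcal/mol. For that change the class's median is +3.8 kcal/mol over 99 steps computed alike; eight of ten lie between +1.7 kcal/mol and +5.4 kcal/mol; this step lies inside that span. What carries over to a next step computed alike is the barrier at B3LYP-D3(BJ)/def2-SVP plus the class's median, with an allowance of 2.1 kcal/mol, as an estimate of the barrier at ωB97M-V/def2-TZVP: in the class itself that held for eight of ten or more of the steps. Two distances for this step: 2.2 kcal/mol between its barriers at B3LYP-D3(BJ)/def2-SVP and at ωB97M-V/def2-TZVP as they stand, 1.6 kcal/mol once the median is added (38.0 kcal/mol): the latter is within the allowance. This step is itself among the 99 steps counted.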